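I start with the ring of six reacting atoms at the saddle point of this step, `CO/[CH:9]=[CH:8]/[CH:6]=[CH2:4].CN(C)C(=O)[C:7]#[CH:1]>>CO[C@H:9]1[CH:8]=[CH:6][CH2:4][C:7](C(=O)N(C)C)=[CH:1]1`. I walk it by label: C4, C6, C8, C9, C1, C7, and back to C4. Now the structures. C4 is the methylene end of the chain in `[CH2:4]=[CH:6]/[CH:8]=[CH:9]/OC`. C9 is the other end of that chain and carries the methoxy group. In `[CH:1]#[C:7]C(=O)N(C)C`, C7 carries the dimethylamide group and C1 carries hydrogen. Two bonds form: C4-C7 and C9-C1. C6-C8 rises to a double bond. C4-C6 drops to a single bond. C8-C9 drops to a single bond. C7-C1 is drawn triple on the left and double on the right. In `CO[C@H:9]1[CH:8]=[CH:6][CH2:4][C:7](C(=O)N(C)C)=[CH:1]1` I count a ring of six carbons. C9 carries the methoxy group there, and C7 the dimethylamide group.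

The step drawn here, read from left to right, is a Diels-Alder reaction with an alkyne as the dienophile. Turning an acyl group about its bond to the alkyne carbon can give more than one saddle point, and only one of them is given here, so its barrier is not shown to be the lowest; a check of eight reactions of amide, aldehyde, trifluoromethyl ketone and diester alkynes (b3lyp-d3bj with def2-svp, up to five starts each) found two to four, the two lowest about the same in height on six, close on two.

I stay with the one saddle point in the calculation. It and the minima on both sides were optimised at B3LYP-D3(BJ)/def2-SVP. Every other level here is a single point on those structures. How high is the saddle point above the two molecules? How much energy separates the two sides? What does each further level give for those same structures? I leave these open and take them in turn.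

The level is B3LYP-D3(BJ)/def2-SVP in the gas phase, the energies are given in electronic energy and a barrier is counted from the separated molecules, unless something else is named. The step has a barrier of 13.9 kcal/mol at B3LYP-D3(BJ)/def2-SVP in the gas phase, in electronic energy, above the separated molecules. Across the whole step I read a reaction energy of -60.5 kcal/mol at B3LYP-D3(BJ)/def2-SVP in the gas phase, in electronic energy, between the separate, relaxed molecules of the two sides.

Now I keep the functional and change the basis set. What comes out for the saddle point? This single point gives a barrier of 16.9 kcal/mol at B3LYP-D3(BJ)/def2-TZVP//B3LYP-D3(BJ)/def2-SVP in the gas phase, in electronic energy, above the separated molecules. From B3LYP-D3(BJ)/def2-SVP to B3LYP-D3(BJ)/def2-TZVP//B3LYP-D3(BJ)/def2-SVP the barrier, counted from the separated molecules, rises by 3.0 kcal/mol; both barriers are in electronic energy in the gas phase. For the two sides I have a reaction energy of -53.3 kcal/mol at B3LYP-D3(BJ)/def2-TZVP//B3LYP-D3(BJ)/def2-SVP in the gas phase, in electronic energy, between the separate, relaxed molecules of the two sides.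

Next I change the functional and return to the basis set of the optimisation. What stands at the saddle point now? This time I get a barrier of 11.9 kcal/mol at PBE0-D3(BJ)/def2-SVP//B3LYP-D3(BJ)/def2-SVP in the gas phase, in electronic energy, above the separated molecules. From B3LYP-D3(BJ)/def2-SVP to PBE0-D3(BJ)/def2-SVP//B3LYP-D3(BJ)/def2-SVP the barrier, counted from the separated molecules, falls by 2.0 kcal/mol; both barriers are in electronic energy in the gas phase. The two sides are separated by a reaction energy of -70.0 kcal/mol at PBE0-D3(BJ)/def2-SVP//B3LYP-D3(BJ)/def2-SVP in the gas phase, in electronic energy, between the separate, relaxed molecules of the two sides.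

Two levels remain. Each has a functional of its own, and both use the basis set of my first single point. I take them one at a time. The first brings a barrier of 19.3 kcal/mol at ωB97M-V/def2-TZVP//B3LYP-D3(BJ)/def2-SVP in the gas phase, in electronic energy, above the separated molecules. From B3LYP-D3(BJ)/def2-SVP to ωB97M-V/def2-TZVP//B3LYP-D3(BJ)/def2-SVP the barrier, counted from the separated molecules, rises by 5.4 kcal/mol; both barriers are in electronic energy in the gas phase. Its figure for the two sides is a reaction energy of -60.0 kcal/mol at ωB97M-V/def2-TZVP//B3LYP-D3(BJ)/def2-SVP in the gas phase, in electronic energy, between the separate, relaxed molecules of the two sides.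

One level is left. Here I find a barrier of 20.8 kcal/mol at ωB97X-D/def2-TZVP//B3LYP-D3(BJ)/def2-SVP in the gas phase, in electronic energy, above the separated molecules. From B3LYP-D3(BJ)/def2-SVP to ωB97X-D/def2-TZVP//B3LYP-D3(BJ)/def2-SVP the barrier, counted from the separated molecules, rises by 6.9 kcal/mol; both barriers are in electronic energy in the gas phase. What does it give for the two sides? The answer is a reaction energy of -59.5 kcal/mol at ωB97X-D/def2-TZVP//B3LYP-D3(BJ)/def2-SVP in the gas phase, in electronic energy, between the separate, relaxed molecules of the two sides.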